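What stands on the reacting atoms? The azide `CC(C)[N:4]=[N+:8]=[N-:6]` carries an isopropyl group on N4, while N6 at the other end of the chain bears no substituent and N8 stands between them. The alkene `C/[CH:2]=[CH:3]/OC(F)(F)F` has a methyl group on C2 and a trifluoromethoxy group on C3, and each of these two carbons also keeps one hydrogen.

Which ends can meet? There are two ways to pair them. On one path the new bonds are N4-C3 and N6-C2, and the product is `CC(C)[N:4]1[N:8]=[N:6][C@@H:2](C)[C@@H:3]1OC(F)(F)F`. This is the trifluoromethoxy-bearing carbon at substituted nitrogen path. On the other path the new bonds are N4-C2 and N6-C3, and the product is `CC(C)[N:4]1[N:8]=[N:6][C@@H:3](OC(F)(F)F)[C@@H:2]1C`. This is the trifluoromethoxy-bearing carbon at terminal nitrogen path. Either way a five-membered ring closes, made of N4, N8, N6, C2 and C3, and the two products differ in which ring carbon bears which group.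

What might the substituents do to that choice? The forecaster reasoned that the trifluoromethyl group would damp the donation from oxygen into the double bond. It reasoned that some donation would remain, and that C2 would then be the nucleophilic end of the alkene. C3 was thought to be the carbon able to carry positive character. The forecaster thought that N6 would be the electrophilic end of the azide and that N4 would act as the nucleophilic partner. The forecaster argued that pairing C2 with N6 and C3 with N4 would place the developing charges where the substituents could support them. The forecaster expected that the path with C3 at N4 would have the lower barrier. The forecaster judged that the preference would be moderate.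

The barriers come next. Unless something else is named, barriers are counted from the separated molecules and given in electronic energy, in the gas phase, at ωB97M-V/def2-TZVP//B3LYP-D3(BJ)/def2-SVP. The blind forecast that the trifluoromethoxy-bearing carbon at substituted nitrogen path would have the lower barrier holds: the barrier in electronic energy above the separated molecules at ωB97M-V/def2-TZVP//B3LYP-D3(BJ)/def2-SVP in the gas phase on the trifluoromethoxy-bearing carbon at terminal nitrogen path, 23.8 kcal/mol, is higher than that on the trifluoromethoxy-bearing carbon at substituted nitrogen path, 22.1 kcal/mol. Now the size of the gap. The blind forecast of 2.5 kcal/mol for the gap by which the trifluoromethoxy-bearing carbon at substituted nitrogen path would lie below the other, both barriers taken in electronic energy above the separated molecules at ωB97M-V/def2-TZVP//B3LYP-D3(BJ)/def2-SVP in the gas phase, came out 0.8 kcal/mol too large, which counts as a hit.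

What does the calculation say of the two paths side by side? In the calculation, the barrier in electronic energy above the separated molecules at ωB97M-V/def2-TZVP//B3LYP-D3(BJ)/def2-SVP in the gas phase of the trifluoromethoxy-bearing carbon at terminal nitrogen path lies 1.7 kcal/mol above that of the trifluoromethoxy-bearing carbon at substituted nitrogen path. The trifluoromethoxy-bearing carbon at substituted nitrogen path is favoured over the trifluoromethoxy-bearing carbon at terminal nitrogen path, of the paths computed.

How far has each path come at its transition state? In both, the reacting atoms form a ring of five atoms. The bond orders are of Wiberg's kind, in the IAO basis and the charges are IAO charges, at B3LYP-D3(BJ)/def2-SVP. The transition state is early in both paths.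

What do the new bonds look like there? N4-C3 at the transition state of the trifluoromethoxy-bearing carbon at substituted nitrogen path, 2.13 Å, and N6-C2, 2.12 Å, are about the same. The computed saddle point of the other path shows N4-C2 at 2.12 Å and N6-C3 at 2.15 Å at the transition state of the trifluoromethoxy-bearing carbon at terminal nitrogen path. There, N6-C3 and N4-C2 are about equally far along at the transition state of the trifluoromethoxy-bearing carbon at terminal nitrogen path.

What do the two alkene carbons carry at these saddle points? The optimised structure of one path has a charge of 0.07 e on C3 at the transition state of the trifluoromethoxy-bearing carbon at substituted nitrogen path and a charge of -0.17 e on C2. The other path has a charge of 0.01 e on C3 at the transition state of the trifluoromethoxy-bearing carbon at terminal nitrogen path and a charge of -0.12 e on C2. At the two ends of the azide, the two paths are about the same in the charge on N4 and the charge on N6, all at the transition state.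

What about the two ring products? The reaction energy in electronic energy between the separate, relaxed molecules of the two sides at ωB97M-V/def2-TZVP//B3LYP-D3(BJ)/def2-SVP in the gas phase on the trifluoromethoxy-bearing carbon at substituted nitrogen path, -35.7 kcal/mol, is lower than that on the trifluoromethoxy-bearing carbon at terminal nitrogen path, -31.5 kcal/mol.

One pair of barriers remains. The calculation also has a barrier on the trifluoromethoxy-bearing carbon at substituted nitrogen path of 15.0 kcal/mol in electronic energy above the separated molecules at B3LYP-D3(BJ)/def2-SVP in the gas phase. Next to it stands a barrier on the trifluoromethoxy-bearing carbon at terminal nitrogen path of 16.0 kcal/mol in electronic energy above the separated molecules at B3LYP-D3(BJ)/def2-SVP in the gas phase.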